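How high is the barrier when one aromatic ring must swing past another through their common plane? The answer begins at the drawing, and the discussion here takes up `c1([c:10]([c:9]([cH:1]c(-c2oc3c(cccc3)c2)n1)-[c:3]1[cH:7]n(c2ccc[cH:4][c:6]12)CC)[C:8]#N)OC`, case A, alongside `N#[C:14][c:17]1c(nc([cH:19][c:11]1-[c:15]1[cH:12]cc(Cl)c[c:20]1[Cl:13])-c1ccc(cc1)Cl)Br`, case B. The neural network potential OrbMol v2 produced both geometries and energies. Both drawings hold a pyridine ring whose carbon opposite the ring nitrogen carries the moving bond. The partner ring is where they part: case A joins the pyridine ring to the five-membered ring of an indole with an ethyl group on its nitrogen, whereas case B joins it to a benzene ring with chlorine substituents. Farther out, the pyridine ring of case A also carries a methoxy group and a benzofuran unit, and that of case B a bromine atom and a chlorophenyl group; these sit beyond the carbons that flank the axis. Each shows a turn about the bond linking two aromatic rings, through the plane. Case A comes first. Of the four atoms beside the axis of case A, C10 bears a cyano group, C1 bears a hydrogen, C6 belongs to a fused ring and C7 bears a hydrogen. In the flat form of case A C10 lines up with C7, and C1 with C6. Those pairings name the meeting places to watch through the turn. At the outset the twist about C9-C3 of case A is about 35°, at the top 0°, at the finish about 35°. At the top the torsion C10-C9-C3-C6 of case A comes to 180°. Here C8 is the cyano carbon, H7 the hydrogen on C7, H1 the hydrogen on C1, and H4 a hydrogen on the benzene ring of the indole. Where C10 of case A passes C7, C8···H7 closes to 2.32 Å at the top. Where C1 of case A passes C6, H1···H4 closes to 1.77 Å at the top. The frame around the axis comes next. The angle C10-C9-C3 of case A goes from 123° at the outset to 125° at the top and to 123° at the finish. C9-C3 of case A is 1.46 Å at all three points. Values are gas-phase electronic energy, counted from the starting form. The calculation gives a 2.7 kcal/mol barrier for case A. A single starting conformer stands behind each barrier. End minus start of case A comes to 0.2 kcal/mol, and the two count as level. The potential was built to copy ωB97M-V/def2-TZVPD. Case B follows in the same order of reading. Next to the axis of case B, C17 bears a cyano group, C19 bears a hydrogen, C20 bears a chlorine and C12 bears a hydrogen. On the pyridine side this is the pattern of case A; on the partner side a chlorine takes the place of the fused ring. In the flat form of case B C17 lines up with C12, and C19 with C20. The twist of one ring against the other of case B is about 60° at the outset, 1° at the top and about 60° at the finish. The dihedral angle C17-C11-C15-C20 of case B measures -179° at the top. Here C14 is the cyano carbon, H12 the hydrogen on C12, H19 the hydrogen on C19, and Cl13 the chlorine on C20. Where C17 of case B passes C12, C14···H12 closes to 2.04 Å at the top. At the top, where C19 of case B meets C20, H19···Cl13 is down to 2.20 Å. At the outset the angle C17-C11-C15 of case B is 121°, at the top 125°, at the finish 121°. C11-C15 of case B is 1.48 Å at the outset, 1.51 Å at the top and 1.48 Å at the finish. The same calculation locates a saddle point 13.8 kcal/mol above the start for case B. The end of case B lies at 0.3 kcal/mol against the start, which counts as level. Each molecule has one located transition state here, and more may exist. Placed side by side, the two calculations leave one comparison to state. Case B has the higher barrier, 11.1 kcal/mol above that of case A. The partner rings at the axis belong to unlike frameworks, indole against chlorinated benzene, and the outer groups part ways as well. These are different molecules, so a gap in barrier need not come from the axis alone.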